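What can be trusted before any number is on hand? Only the drawing, `CC(=O)O[c:13]1[cH:12][cH:6][c:11]([O:2][CH2:4][CH:1]=[CH2:9])[cH:10][cH:7]1>>CC(=O)O[C:13]1=[CH:12][C@H:6]([CH2:9][CH:1]=[CH2:4])[C:11](=[O:2])[CH:10]=[CH:7]1`. The starting ether `[CH2:9]=[CH:1][CH2:4][O:2][c:11]1[cH:6][cH:12][c:13](OC(C)=O)[cH:7][cH:10]1` has a six-membered ring of carbons. C11 of that ring carries the ether oxygen O2, and O2 carries an allyl chain that runs C4, C1, C9. Across the ring from C11 sits C13, which bears an acetate ester group through oxygen. C6 is the ring carbon next to C11, and it holds only a hydrogen. In the product `[CH2:4]=[CH:1][CH2:9][C@H:6]1[CH:12]=[C:13](OC(C)=O)[CH:7]=[CH:10][C:11]1=[O:2]` the allyl chain hangs on C6 by its other end. C6-C9 forms and O2-C4 breaks. C11-O2 rises to a double bond and C4-C1 rises to a double bond, while C1-C9 drops to a single bond. The transition state has the chair shape.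

What would somebody say who had only this drawing? The forecaster reasoned that the two bond changes are coupled through a single cyclic transition state, so it expected no intermediate and no second phase. The forecaster judged that the product's loss of the ring's cyclic conjugation should be the main cost of the climb. It thought the acetate ester group would add to that cost, and it reasoned that the group stands remote from the reacting carbon. The forecaster pictured the oxygen-carbon bond as stretched while the new carbon-carbon bond would still be long, so the breaking bond was expected to change earlier. The forecaster argued that the product should lie above the reactant in energy, so it expected a transition state shifted toward the product side, that is, a late one.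

Two conventions have to be settled before any of this can be checked. On the energies: unless something else is named, an energy here is an electronic energy at B3LYP-D3(BJ)/def2-SVP in the gas phase, and a barrier is counted from the minimum at the reactant end of the path. On the bonds: by bond order is meant the Wiberg bond order in the IAO basis.

Where do the two reacting pairs of atoms stand near the start of the stretch, and what has been paid there? According to the calculation, at 4% of the stretch of the path in which the bonds change the electronic energy at B3LYP-D3(BJ)/def2-SVP in the gas phase is 12.1 kcal/mol above the minimum at the reactant end of the path, with C6-C9 at 2.62 Å (bond order 0.04), O2-C4 at 1.50 Å (0.87).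

How high is the top? The path's own summit amounts to a barrier of 33.1 kcal/mol in electronic energy above the minimum at the reactant end of the path at B3LYP-D3(BJ)/def2-SVP in the gas phase. A second level on the same geometry gives a barrier of 38.7 kcal/mol in electronic energy above the minimum at the reactant end of the path at ωB97M-V/def2-TZVP//B3LYP-D3(BJ)/def2-SVP in the gas phase. As for the height, the blind forecast of 33.0 kcal/mol for the barrier in electronic energy above the minimum at the reactant end of the path at B3LYP-D3(BJ)/def2-SVP in the gas phase lies 0.1 kcal/mol under the calculated value and counts as a hit.

Where on the stretch does that summit sit? The transition state lies at 54% of the stretch of the path in which the bonds change. Regarding its position, the blind forecast that the transition state would be late does not hold: judged by how far the bond changes have come, the transition state is central.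

What is left of the ether link beyond the summit, and how close have C6 and C9 come? In the computed path, at 73% of the stretch of the path in which the bonds change the electronic energy at B3LYP-D3(BJ)/def2-SVP in the gas phase is 29.7 kcal/mol above the minimum at the reactant end of the path, with C6-C9 at 1.97 Å (bond order 0.62), O2-C4 at 2.34 Å (0.12).

Which of the two bonds moves earlier? O2-C4 reaches half of its change at 39% of the stretch of the path in which the bonds change, whereas C6-C9 reaches half of its change at 62% of that stretch. Turning to the sequence: the blind forecast that O2-C4 would change before C6-C9 along the path holds: along the path O2-C4 changes before C6-C9.

One question remains, whether anything interrupts the passage between the two ends. The forecast that the path would run in one stage holds: the path runs in one stage.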